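The forecaster could see the two structures, the bonds that change, the level, the medium and the question asked, and it could see no number of the calculation. The step under discussion is `CC(C)(C)c1ccc([C:6](=[O:8])[SiH3:1])cc1>>CC(C)(C)c1ccc([C:6][O:8][SiH3:1])cc1`. As drawn, from left to right, this step is a 1,2-shift of silicon from carbon to oxygen in an acylsilane.

In the reactant a silyl group and a para tert-butylphenyl ring both stand on C6, which carries a double bond to O8. In the product Si1 is bonded to O8, and C6 has only the ring and O8 as neighbours. Si1-O8 forms, Si1-C6 breaks, and C6-O8 drops to a single bond. The ring and its tert-butyl group take no part in the bonds that change, and the three hydrogens stay on Si1 in both structures.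

From these structures the forecaster pictured Si1 bridging C6 and O8 at the saddle point. It reasoned that silicon should expand its coordination readily and should bind oxygen strongly. The forecaster argued that the growing silicon-oxygen contact would offset the weakening silicon-carbon bond along the way. The forecaster judged that a product with a divalent carbon would lie above the closed-shell acylsilane. Because the step would be uphill, the forecaster expected the transition state to look like the product and to lie late on the path. Si1-C6 should be stretched beyond a normal bond at that point, while Si1-O8 should be largely formed yet still short of a finished single bond. A definite figure was expected for the barrier and one for each of these two distances.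

How far does the breaking bond stretch on the way to the saddle point? The calculation opens the path with Si1-C6 at 1.95 Å at the reactant end of the path, and next comes Si1-C6 at 2.07 Å at the transition state. The forecast of 2.30 Å for Si1-C6 is 0.23 Å longer than the calculated value.

And the bond that forms? The optimised structure has Si1-O8 at 1.80 Å. The forecast of 1.95 Å for Si1-O8 is 0.15 Å longer than the calculated value and counts as a hit. The path closes with Si1-O8 at 1.72 Å at the product end of the path.

Distances alone leave open how far the bonding has moved along the path, and bond orders address that question. The charges are IAO charges and the bond orders are of Wiberg's kind, in the IAO basis, at B3LYP-D3(BJ)/def2-SVP. The calculation assigns Si1-O8 with a bond order of 0.48 at the transition state, Si1-C6 with a bond order of 0.47 and C6-O8 with a bond order of 1.49. Si1-O8 stands at 67% of its change in bond order, and Si1-C6 stands at 54% of its change in bond order. The two forming and breaking bonds have made 60% of their change in bond order on average. The blind forecast that the transition state would be late holds: the saddle point is late.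

What happens to the charges on the three atoms that take part? Silicon comes first, with a charge of 0.54 e on Si1 at the reactant end of the path and a charge of 0.81 e on Si1 at the transition state. The atom at the other end of the new bond has a charge of -0.39 e on O8 at the reactant end of the path and a charge of -0.49 e on O8 at the transition state. The carbon that the silyl group leaves has a charge of 0.13 e on C6 at the reactant end of the path and a charge of 0.02 e on C6 at the transition state.

The discussion can now turn from structure to energy. The setting, unless another is named: electronic energy with zero-point energy, ωB97M-V/def2-TZVP//B3LYP-D3(BJ)/def2-SVP, the gas phase, with a barrier measured from the minimum at the reactant end of the path. For the step as a whole the calculation arrives at a 26.0 kcal/mol reaction energy between the minima at the two ends of the path, in electronic energy with zero-point energy at ωB97M-V/def2-TZVP//B3LYP-D3(BJ)/def2-SVP in the gas phase.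

How does a surrounding continuum enter the climb? The barrier, counted from the reactant at its lowest located minimum, moves by 0.4 kcal/mol on the way from the gas phase into the SMD (solvation model based on density) continuum model of acetonitrile, at B3LYP-D3(BJ)/def2-SVP, in electronic energy: the two values count as about the same. The barrier, counted from the reactant at its lowest located minimum, moves by 0.4 kcal/mol on the way from the gas phase into the SMD (solvation model based on density) continuum model of toluene, at B3LYP-D3(BJ)/def2-SVP, in electronic energy: the two values count as about the same.

What remains is the height of the barrier itself. Keeping the structures of the saddle point and of the minima on both sides as B3LYP-D3(BJ)/def2-SVP gave them, the barrier in electronic energy with zero-point energy above the minimum at the reactant end of the path in the gas phase is 34.4 kcal/mol at B3LYP-D3(BJ)/def2-SVP, 27.7 kcal/mol at M06-2X/def2-TZVP, 34.6 kcal/mol at ωB97X-D/def2-SVP, 30.5 kcal/mol at ωB97X-D/def2-TZVP and 27.6 kcal/mol at ωB97M-V/def2-TZVP. The blind forecast of 30.0 kcal/mol for the barrier in electronic energy with zero-point energy above the minimum at the reactant end of the path at ωB97M-V/def2-TZVP//B3LYP-D3(BJ)/def2-SVP in the gas phase lies 2.4 kcal/mol over the calculated value.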